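On seeing `COC(=O)C[N+:5](=[CH2:4])[O-:1].CO[C:7](C)=[CH2:6]>>COC(=O)C[N:5]1[CH2:4][CH2:6][C@:7](C)(OC)[O:1]1`, the forecaster thought the two molecules electronically unbalanced, so the two new bonds would not form to the same extent. The step drawn here, read from left to right, is a 1,3-dipolar cycloaddition of a nitrone to an alkene. I fix the names now: partner A is `[CH2:4]=[N+:5]([O-:1])CC(=O)OC`, which bears O1, C4 and N5, and partner B is `[CH2:6]=[C:7](C)OC`, which bears C6 and C7.

I read the drawing before anything else. C4 is the methylene end of the nitrone. It sits on N5, and N5 carries the formal positive charge and the arm with the ester group. O1 carries the formal negative charge. On the other side, C6 is the methylene end of the double bond. C7 carries a methoxy group and a methyl group. In the drawn product C4-C6 is a new bond and O1-C7 is a new bond. C4-N5 drops to a single bond, and C6-C7 drops to a single bond. N5, C4, C6, C7 and O1 make a ring of five atoms. That much I can commit to from the structures alone.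

Now I follow the forecaster's line. The forecaster reasoned that the methoxy group would push electron density onto C6. That should make C6 the nucleophilic end. C7 was thought to be the carbon able to bear positive charge. The forecaster reasoned that C4 would be the electrophilic end, next to the positive nitrogen. It expected the attack of C6 on C4 to be the main event. That bond should be well advanced at the transition state. O1-C7 was expected to stay stretched, with C7 becoming quaternary and shielded by its two groups. The forecaster guessed a distance for each bond, with O1-C7 clearly the longer one. The forecaster judged both partners reactive, and it guessed a barrier on those grounds. It expected one bond partly formed and the other barely begun, so the transition state should lie early on the path.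

I turn to the calculation, one question at a time. The path runs in one stage.

I start with the new carbon-carbon contact. The optimised structure has a C4-C6 distance of 2.15 Å at the transition state. The forecast of 2.15 Å for C4-C6 is exactly the calculated value and counts as a hit.

The carbon-oxygen contact is my next stop. Here the saddle point shows an O1-C7 distance of 2.32 Å. The forecast of 2.50 Å for O1-C7 is 0.18 Å longer than the calculated value.

For scale, I look at the finished ring, which has a C4-C6 distance of 1.54 Å at the product end of the path and an O1-C7 distance of 1.43 Å.

Distances alone leave me short of a yardstick, and I need one now: the charges are IAO charges and the bond orders are of Wiberg's kind, in the IAO basis, at B3LYP-D3(BJ)/def2-SVP. The transition state carries a C4-C6 bond order of 0.40 at the transition state and an O1-C7 bond order of 0.23. I also check the bonds of the old framework, and I find a C4-N5 bond order of 1.37, a C6-C7 bond order of 1.47 and an N5-O1 bond order of 1.18.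

How far have the new bonds come? C4-C6 has covered 41% of the way to its product bond order, and O1-C7 has covered 25% of the way to its product bond order. The two forming bonds have made 33% of their change in bond order on average. I note a synchronicity of 0.76 at the transition state as well.

Where on the path does that place the saddle point? The blind forecast that the transition state would be early holds: the saddle point is early.

Next I follow the electrons between the two molecules. Partner A has taken up 0.10 e of charge at the transition state, and partner B has given up 0.10 e of charge at the transition state.

I am ready for energies now. Here the level is ωB97X-D/def2-TZVP//B3LYP-D3(BJ)/def2-SVP in the gas phase, energies are told in free energy (harmonic, 1 M) and a barrier is measured from the complex of the two partners, save where something else is named.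

The frontier orbitals come first. Partner A has the HOMO of partner A at -6.1 eV at B3LYP-D3(BJ)/def2-SVP and the LUMO of partner A at -0.7 eV at B3LYP-D3(BJ)/def2-SVP. Partner B has the HOMO of partner B at -6.0 eV at B3LYP-D3(BJ)/def2-SVP and the LUMO of partner B at 0.8 eV at B3LYP-D3(BJ)/def2-SVP. The gap from the HOMO of partner A to the LUMO of partner B at B3LYP-D3(BJ)/def2-SVP, 6.9 eV, is larger than the gap from the HOMO of partner B to the LUMO of partner A at B3LYP-D3(BJ)/def2-SVP, 5.3 eV.

I move on to the whole step, end to end. The calculation gives a -27.6 kcal/mol reaction energy in free energy (harmonic, 1 M) between the minima at the two ends of the path at ωB97X-D/def2-TZVP//B3LYP-D3(BJ)/def2-SVP in the gas phase.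

Then I split the cost of reaching the saddle point into its parts. The 14.4 kcal/mol of electronic energy to distort partner A, the 11.4 kcal/mol of electronic energy to distort partner B and the electronic interaction energy of -23.0 kcal/mol between them add up to the barrier of 2.8 kcal/mol in electronic energy above the separated molecules at B3LYP-D3(BJ)/def2-SVP in the gas phase.

One number remains, the climb from the complex. I commit to it as computed: a barrier of 18.2 kcal/mol in free energy (harmonic, 1 M) above the complex of the two partners at ωB97X-D/def2-TZVP//B3LYP-D3(BJ)/def2-SVP in the gas phase. The blind forecast of 21.0 kcal/mol for the barrier in free energy (harmonic, 1 M) above the complex of the two partners at ωB97X-D/def2-TZVP//B3LYP-D3(BJ)/def2-SVP in the gas phase lies 2.8 kcal/mol over the calculated value.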